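Groups straight from the drawing: `CC[C:5](/[CH:3]=[N:2]/C1CCCC1)=[N+:8]=[N-:4]>>CC[c:5]1[cH:3][n:2](C2CCCC2)[n:4][n:8]1`. The step drawn here, read from left to right, is a ring closure of an alpha-diazoimine to a 1,2,3-triazole. The reactant is one open chain, and its five reacting atoms run N2, C3, C5, N8, N4. C5 carries an ethyl group and has no hydrogen. It is double-bonded to N8, which is double-bonded in turn to the terminal nitrogen N4; N8 has the formal plus charge and N4 the formal minus charge. C5 is also joined by a single bond to C3, a carbon with one hydrogen. C3 is double-bonded to the imine nitrogen N2, and N2 carries a cyclopentyl group through its ring carbon. The cyclopentyl ring stands apart from the chain and has five carbons. The one new bond is N2-N4, between the imine nitrogen and the terminal diazo nitrogen at the two ends of the chain. In the same step N2-C3 and C5-N8 drop to single bonds and C3-C5 rises to a double bond. The product is a neutral five-membered ring with no formal charges: N2 now bears the cyclopentyl group and N4, C3 its hydrogen, C5 the ethyl group. The two barriers told here count from the minimum at the reactant end of the path; in this class one molecule passes through the saddle point; all at B3LYP-D3(BJ)/def2-SVP, geometries and harmonic frequencies too, as an ideal gas at 298.15 K and 1 atm. To the electronic barrier are added the changes in zero-point energy and thermal enthalpy and the entropy term, which is minus the temperature times the change in entropy. This step's correction, +1.2 kcal/mol, is the barrier in free energy, 7.9 kcal/mol, less the electronic barrier, 6.7 kcal/mol. +2.0 kcal/mol is the entropy term by itself: translation and nearly all rotation of the single molecule carry through to the saddle point unchanged. A median correction of +0.8 kcal/mol comes from 39 counted steps of the class; the range +0.2 kcal/mol to +1.1 kcal/mol covers four of five; the step told here lies over that range. To estimate a further step of this class, add 0.8 kcal/mol to its electronic barrier and expect to be within 0.6 kcal/mol, as for at least four in five counted steps. Tried on this step: 6.7 kcal/mol and 0.8 kcal/mol add up to 7.5 kcal/mol; the calculation gives 7.9 kcal/mol: 0.4 kcal/mol off, inside the margin; the margin is the greater distance from the median to an end of the range, so a step past the end nearer the median may still fall inside it.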